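`F[C:10]1=[C:6](C2OCCO2)[O:3][C:4](=[O:2])[C:5]1=[O:8]>>[O+:2]#[C-:4].F[C:10]([C:6](C1OCCO1)=[O:3])=[C:5]=[O:8]`

`Fc1ccc([C:6]2=[C:10](F)[C:5](=[O:8])[C:4](=[O:2])[O:3]2)cc1>>[O+:2]#[C-:4].Fc1ccc([C:6](=[O:3])[C:10](F)=[C:5]=[O:8])cc1`

The pair shown is made of two reactions of a single class: each time, from left to right as drawn, a loss of carbon monoxide from a furan-2,3-dione to an alpha-oxoketene.

The single change between the two structures stands on C6: the 1,3-dioxolan-2-yl member bears a 1,3-dioxolan-2-yl group there, the 4-fluorophenyl member a 4-fluorophenyl group. On the left-hand side of each reaction stands one molecule, a five-membered ring made of O3, C4, C5, C10 and C6, with O2 doubly bonded to C4, O8 doubly bonded to C5 and a fluorine on C10. On the right-hand side stand two molecules: carbon monoxide, made up of C4 and O2, and an open chain that runs O8, C5, C10, C6, O3. Two bonds are gone on the right-hand side, O3-C4 and C4-C5, and with them the ring. C5-C10 rises to a double bond and O3-C6 rises to a double bond, so that C5 is a ketene carbon and C6 a ketone carbon. C4-O2 rises to a triple bond. C10-C6 drops to a single bond. On both sides the changed group is bonded directly to C6, an atom whose bonds change, and C6 is bonded to O3, one end of the broken O3-C4 bond. The 1,3-dioxolan-2-yl group is attached through its ring carbon between two oxygens, which lie further off; the 4-fluorophenyl group is attached through the ring carbon opposite its fluorine, which also lies further off.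

Only the medium changes; the reaction energies stay electronic and at B3LYP-D3(BJ)/def2-SVP; for both members the reaction energy is taken between the separate, relaxed molecules of the two sides, right-hand side less left-hand side; the same structures, those optimised in the gas phase, are used in both media; a difference of 1.0 kcal/mol or less is too close to call; above that, the lower reaction energy is the more negative or less positive one.

The 1,3-dioxolan-2-yl member has a reaction energy of 24.2 kcal/mol in the gas phase, the 4-fluorophenyl member one of 31.2 kcal/mol: a difference of 7.0 kcal/mol, and the 1,3-dioxolan-2-yl member lies lower.

The 1,3-dioxolan-2-yl member's reaction energy in a conductor-like polarizable continuum model of acetonitrile amounts to 23.3 kcal/mol, the 4-fluorophenyl member's to 33.6 kcal/mol; the 1,3-dioxolan-2-yl member's reaction energy is the lower of the two, by 10.3 kcal/mol.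

Run the 4-fluorophenyl member's reaction forwards and the 1,3-dioxolan-2-yl member's backwards, on paper: the energy of that exchange is the 4-fluorophenyl member's reaction energy less the 1,3-dioxolan-2-yl member's.

The 1,3-dioxolan-2-yl member's reaction energy shifts by -0.9 kcal/mol between the gas phase and the conductor-like model of acetonitrile; the 4-fluorophenyl member's shifts by +2.4 kcal/mol; the difference between the two changes by 3.3 kcal/mol, from +7.0 kcal/mol to +10.3 kcal/mol.

The count for this class covers 387 pairs built from 281 reactions: the median sizes are 1.8 kcal/mol for the shift of a reaction energy and 0.4 kcal/mol for the change of a difference; in eight pairs out of ten the change stays at 1.0 kcal/mol or less; for the 227 pairs that can be ranked in the gas phase, the ranking in the conductor-like model of acetonitrile is the same in 215, reversed in 1 and too close to call in 11; the pairs counted for the class include this pair.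

For a pair of the class that was not counted, take the difference in the conductor-like model of acetonitrile to be its value in the gas phase: within 1.0 kcal/mol of that value eight times out of ten; the lower member stays the lower in 215 of 227 pairs that can be ranked; for a single reaction energy the median shift is 1.8 kcal/mol: at least twice a difference's 0.4 kcal/mol; agreement between the two settings is counted; the accuracy of the continuum model is a separate matter.

This pair's own difference changes by 3.3 kcal/mol between the two settings, outside the rule's 1.0 kcal/mol; and the 1,3-dioxolan-2-yl member keeps the lower reaction energy from the gas phase to the conductor-like model of acetonitrile.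

How often such an estimate holds was counted on some computed cases of the class; for further cases it may hold less often.

The gas-phase reaction energies are better taken from ωB97M-V/def2-TZVP, which on the same geometries gives +18.0 kcal/mol for the 1,3-dioxolan-2-yl member and +23.2 kcal/mol for the 4-fluorophenyl member.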